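`C[Si:7](C)(C)[CH2:6][C:9](C1CC1)=[O:3]>>C[Si:7](C)(C)[O:3][C:9](C1CC1)=[CH2:6]`

`CCC[C:9](=[O:3])[CH2:6][Si:7](C)(C)C>>CCC[C:9]([O:3][Si:7](C)(C)C)=[CH2:6]`

Read from left to right, both reactions drawn here are of one class: each is a 1,3-shift of a silyl group from carbon to oxygen.

The single change between the two structures is the group on C9: the cyclopropyl member carries a three-membered carbon ring there, joined through one ring carbon, and the propyl member carries an open chain of three carbons. Everything else in the two drawings is shared. Each starting molecule is a ketone, with C9 as the carbonyl carbon and O3 as its oxygen. C9 is also bonded to the methylene carbon C6, and C6 carries Si7, a silicon with three methyl groups on it. In both reactions the Si7-C6 bond breaks and the new Si7-O3 bond forms. The C9-O3 bond drops to a single bond, and the C6-C9 bond rises to a double bond. The changed group stands on C9, the atom between C6 and O3. C9 is part of neither the bond that forms nor the bond that breaks, and it is directly bonded to both atoms that exchange the silicon. Each product is a silyl enol ether, with the trimethylsilyl group on O3 and C6 as a terminal methylene.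

The barriers are given in electronic energy, all of them at B3LYP-D3(BJ)/def2-SVP; both members' barriers are counted from the reactant at its lowest located minimum; gaps of 1.0 kcal/mol or less are left uncalled; the geometries come from the gas phase for both media. The cyclopropyl member's barrier stands at 34.1 kcal/mol and the propyl member's at 35.6 kcal/mol in the gas phase; between the two lies a gap of 1.5 kcal/mol, the cyclopropyl member being the lower. In a conductor-like polarizable continuum model of toluene, the cyclopropyl member has a barrier of 35.1 kcal/mol and the propyl member one of 36.3 kcal/mol: the cyclopropyl member has the lower barrier, by 1.2 kcal/mol. Going from the gas phase to the conductor-like model of toluene, the barrier of the cyclopropyl member moves by +1.0 kcal/mol, that of the propyl member by +0.7 kcal/mol; the gap, the propyl member's barrier less the cyclopropyl member's, goes from +1.5 kcal/mol to +1.2 kcal/mol: a move of 0.3 kcal/mol. Across 150 counted pairs of 150 reactions in this class, the same change of medium moves a barrier by 0.4 kcal/mol in the median and a pair's gap by 0.3 kcal/mol, sizes without sign; eight of ten gaps move by 0.6 kcal/mol or less; 98 of the pairs have a gap that is called in the gas phase: in the conductor-like model of toluene the order is kept in 92 of these, turned round in none and too close to call in 6; this pair is one of those counted. As for a further pair of this class, the gap in the conductor-like model of toluene is estimated as the gap in the gas phase, plus or minus 0.6 kcal/mol in eight cases of ten; the barriers themselves move somewhat further: 0.4 kcal/mol in the median against 0.3 kcal/mol, less than twice as far; none of these numbers says how accurate the continuum model is. Here the gap moves by 0.3 kcal/mol, which is within the allowance of 0.6 kcal/mol; and the order stands: the lower barrier is the cyclopropyl member's in the gas phase and in the conductor-like model of toluene.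

How often such an estimate holds was counted on some computed cases of the class; for further cases it may hold less often.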